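`C[c:5]1[n:4][cH:8][cH:7][n:10][n:2]1.C/[CH:3]=[CH:11]/C=O>>C[C@@:5]12[N:4]=[CH:8][C@@H:7]([N:10]=[N:2]1)[C@H:3](C)[C@H:11]2C=O`

`C[c:5]1[n:4][cH:8][cH:7][n:10][n:2]1.C/[CH:3]=[CH:11]/CO>>C[C@:5]12[N:4]=[CH:8][C@H:7]([N:10]=[N:2]1)[C@@H:3](C)[C@@H:11]2CO`

The two reactions shown share their class: either one, taken from left to right as drawn, is a Diels-Alder reaction of an azine with an alkene or allene.

Both reactions have the same ring on the left-hand side: C5, N4, C8, C7, N10 and N2 form a six-membered ring of three carbons and three nitrogens, with a methyl group on C5. The second molecule on that side is an alkene with the double bond C11-C3 and a methyl group on C3. The right-hand side of each reaction holds a single bicyclic molecule, in which the bridgeheads C5 and C7 are joined by three bridges of two atoms each: N4 and C8, N2 and N10, C11 and C3. Two bonds stand on the right-hand side that the left-hand side lacks: C5-C11 and C7-C3. No pair of bonded atoms is parted. C11-C3 drops to a single bond. C5-N2, C5-N4, N10-C7 and C8-C7 each drop to a single bond. N2-N10 rises to a double bond, and N4-C8 rises to a double bond. The one changed group is the substituent on C11: a formyl group in the formyl member, a hydroxymethyl group in the hydroxymethyl member. On the left-hand side it sits on C11, an atom of the alkene double bond. On the right-hand side it sits on that same atom, now bonded to C5 and C3 in its bridge.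

Both reaction energies are defined alike: the difference between the separate, relaxed molecules of the two sides, with the left-hand side subtracted; neither the kind of energy nor the medium changes: each number is an electronic reaction energy in the gas phase; the structures of reactants and products were optimised once, at B3LYP-D3(BJ)/def2-SVP, and both levels use them; a difference of 1.0 kcal/mol or less is too close to call; above that, the lower reaction energy is the more negative or less positive one.

The reaction energies at B3LYP-D3(BJ)/def2-SVP are -8.1 kcal/mol (the formyl member) and -16.7 kcal/mol (the hydroxymethyl member): a difference of 8.6 kcal/mol, and the hydroxymethyl member lies lower.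

At B3LYP-D3(BJ)/def2-TZVP the formyl member shows a reaction energy of -1.8 kcal/mol, the hydroxymethyl member one of -10.0 kcal/mol: the hydroxymethyl member is lower in reaction energy by 8.2 kcal/mol.

The difference, the hydroxymethyl member's reaction energy less the formyl member's, is itself a reaction energy: that of a formal exchange, the hydroxymethyl member's reaction run forwards and the formyl member's run backwards.

As the level changes, the formyl member's reaction energy shifts by +6.3 kcal/mol, the hydroxymethyl member's by +6.7 kcal/mol: the difference goes from -8.6 kcal/mol to -8.2 kcal/mol, a change of 0.4 kcal/mol.

In this class, where 319 pairs of 277 reactions are counted, this change of level shifts a reaction energy by 5.9 kcal/mol and the difference within a pair by 0.6 kcal/mol, median sizes; in eight pairs out of ten the difference changes by at most 1.2 kcal/mol; a lower member is named at B3LYP-D3(BJ)/def2-SVP in 233 pairs; at B3LYP-D3(BJ)/def2-TZVP that member stays lower in 206, gives way in none, and the call is too close in 27; this pair is one of the pairs counted for the class.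

For one more pair from the class, the difference at B3LYP-D3(BJ)/def2-SVP is kept as the estimate at B3LYP-D3(BJ)/def2-TZVP, with 1.2 kcal/mol either way covering eight cases out of ten; the ranking is kept in 206 of 233 ranked pairs; for a single reaction energy the median shift is 5.9 kcal/mol: at least twice a difference's 0.6 kcal/mol; the 1.2 kcal/mol reflects how the differences scatter, not how accurate either level is.

This pair's own difference changes by 0.4 kcal/mol between the two settings, within the rule's 1.2 kcal/mol; and the hydroxymethyl member keeps the lower reaction energy from B3LYP-D3(BJ)/def2-SVP to B3LYP-D3(BJ)/def2-TZVP.

How often such an estimate holds was counted on some computed cases of the class; for further cases it may hold less often.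

For steps of this kind the more reliable ωB97M-V/def2-TZVP puts the reaction energy about 10 kcal/mol lower than B3LYP-D3(BJ)/def2-TZVP does.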